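In `CN(C)C(=O)[CH:7]=[N+:6]=[N-:9].NC(=O)[CH:2]=[CH2:5]>>CN(C)C(=O)[C@@H:7]1[N:6]=[N:9][C@@H:2](C(N)=O)[CH2:5]1`, two bonds have to be made, C7-C5 and N9-C2, and none has to be broken outright. The step drawn here, read from left to right, is a 1,3-dipolar cycloaddition of a diazo compound to an alkene. The diazo compound is a chain of three atoms, C7, N6 and N9, with a formal positive charge on the inner N6 and a formal negative charge on the terminal N9. C7 carries one hydrogen and a dimethylamide group, attached through its carbonyl carbon. The alkene is acrylamide: C2 carries one hydrogen and an unsubstituted amide group, again attached through the carbonyl carbon, and C5 is a methylene end with two hydrogens. The product is a single neutral molecule built on a ring of five atoms, running C7, N6, N9, C2, C5, with a double bond between the two adjacent nitrogens and no formal charges. C7-N6 drops to a single bond. C5-C2 drops to a single bond. C5 becomes the ring methylene between C7 and C2. C7 and C2 are stereocentres in the product, each drawn with a defined configuration. Electronic energies in the gas phase are used throughout; a reaction energy is the difference between the separate, relaxed molecules of the two sides; the two levels differ in how the energy is computed, not in the structures: the geometries are those of B3LYP-D3(BJ)/def2-SVP. This step's reaction energy reads -26.4 kcal/mol at B3LYP/def2-SVP and -33.3 kcal/mol at B3LYP-D3(BJ)/def2-SVP, a shift of -6.9 kcal/mol. Within the class, over 719 counted steps, shifts run from -9.7 kcal/mol to -6.3 kcal/mol in eight cases of ten, with a median of -7.8 kcal/mol; this step is among those counted and lies inside that span. For a further step in this class, take 7.8 kcal/mol off its reaction energy at B3LYP/def2-SVP to estimate the one at B3LYP-D3(BJ)/def2-SVP; 1.9 kcal/mol is the margin, as far as that span reaches from the median; such a margin covers the move from one level to the other and says nothing of the error left at the second. Worked on this step, -26.4 kcal/mol less 7.8 kcal/mol makes -34.2 kcal/mol; at B3LYP-D3(BJ)/def2-SVP the calculation gives -33.3 kcal/mol; the difference, 0.9 kcal/mol, is inside the margin.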